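`[CH2:7]=[CH2:6].[H]/N=C(/N)[C:4](N)([OH:3])[NH2:9]`

The forecaster's first thought: the hydroxyl group on C4 and the hydrogen on N9 would be handed as a pair to the double bond of ethylene. I retell the rest before I look at any number.

Let me lay out the structures myself. The reactants are `[CH2:7]=[CH2:6]` and `[H]/N=C(/N)[C:4](N)([OH:3])[NH2:9]`. The products are `[H]/N=C(N)\[C:4](N)=[N:9]\[H]` and `[CH3:7][CH2:6][OH:3]`. C7-H9 forms. C6-O3 forms. H9-N9 breaks. O3-C4 breaks. C4-N9 rises to a double bond. C6-C7 drops to a single bond. The reacting atoms form a ring of six atoms at the transition state.

Now the reasoning toward the barrier. The forecaster reasoned that ethylene carries no group that would help the attack. It thought that cutting a hydroxyl oxygen from one carbon and setting it on another should be hard in itself. A high barrier was expected on both counts. The forecaster argued that the amino group left on C4 and N9 should steady positive charge at C4. It reasoned that this would take something off the barrier. The forecaster assumed that transfers of this kind to ethylene would fall in a known range, and it guessed a value in the lower part of that range.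

Next the geometry. The forecaster pictured a hydroxide-like oxygen between C4 and C6. It expected O3-C4 to be stretched a good deal, and it expected C6-O3 to be slightly less advanced. The forecaster judged both heavy-atom bonds to be roughly half changed, and it thought the reaction would be only moderately exothermic. It concluded that the transition state would be central.

I commit to that and turn to the calculation.

The energies are electronic energies at B3LYP-D3/TZVP in the gas phase, each side as the set optimised it, each molecule on its own: the energies and the saddle point come from the RGD1 data set, which assigned the saddle point to this reaction with a trained classifier and reports no path followed from it at a DFT level. Ours are the bond orders (Wiberg, IAO basis) and the IAO charges, at B3LYP-D3(BJ)/def2-SVP on the set's geometries.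

I take the oxygen's new bond as my opening check. The optimised saddle point has C6-O3 at 1.95 Å at the transition state. On that distance, the forecast of 2.00 Å for C6-O3 came out 0.05 Å too long, which counts as a hit. Its bond order share comes next: C6-O3 has made 47% of its change in bond order.

Now the bond from the oxygen to C4. The saddle point geometry shows O3-C4 at 2.36 Å. The forecast of 2.05 Å for O3-C4 came out 0.31 Å too short. Here O3-C4 has made 85% of its change in bond order, and at the transition state, O3-C4 is further along than C6-O3. So O3-C4 has gone beyond the roughly half change that the forecaster expected, and its lead is wider than forecast.

The hydrogen next. I find H9-N9 at 1.15 Å at the transition state and C7-H9 at 1.62 Å. In shares, H9-N9 has made 33% of its change in bond order, and C7-H9 has made 27% of its change in bond order. Set against the oxygen's old bond: at the transition state, H9-N9 is less advanced than O3-C4.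

The two bonds that only change order are a bond order of 1.43 for C4-N9 at the transition state and a bond order of 1.45 for C6-C7.

Where does the saddle point stand overall? On average the four forming and breaking bonds stand at 48% of their change in bond order. As for its position, the blind forecast that the transition state would be central holds: the transition state is central.

Energies now. The computed balance of the two sides is a reaction energy of -9.3 kcal/mol. The way back has a 58.3 kcal/mol reverse barrier above the separate products. The forward climb comes out as a 49.0 kcal/mol barrier above the separate reactants. For this height, the blind forecast of 46.0 kcal/mol for the barrier came out 3.0 kcal/mol too low. A second calculation, at the more reliable ωB97M-V/def2-TZVP//B3LYP-D3(BJ)/def2-SVP and with each molecule at its lowest located minimum, gives this step a forward barrier of 59.9 kcal/mol.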